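`COC[C:7]#[C:1][CH2:9][S:6][CH:5]=[CH2:3]`

Let us start with what both reactions share. In each you have a sulfur atom, S6, that carries a vinyl group on one side and, on the other, a methylene carbon, C9, joined to a triple bond between C1 and C7. Here is the methoxymethyl case: `COC[C:7]#[C:1][CH2:9][S:6][CH:5]=[CH2:3]>>COC[C:7]([CH2:3][CH:5]=[S:6])=[C:1]=[CH2:9]`. And here is the benzyl case: `c1ccc(C[C:7]#[C:1][CH2:9][S:6][CH:5]=[CH2:3])cc1>>c1ccc(C[C:7]([CH2:3][CH:5]=[S:6])=[C:1]=[CH2:9])cc1`.

Follow the atoms through either drawing. What happens? C3, the vinyl end, forms a new bond to C7, and S6-C9 breaks in the same step. C5-S6 and C1-C9 rise to double bonds, C1-C7 drops from a triple to a double bond, and C3-C5 drops to a single bond.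

So what differs? One group only, the one on C7: methoxymethyl in the first reaction, benzyl in the second. C7 gains a bond, which puts the change directly on a reacting atom. That leaves you with three questions. What happens to the barrier? What happens at the transition state? And where does each step end?

Take the barrier. The setting, unless another is named: electronic energy, ωB97M-V/def2-TZVP//B3LYP-D3(BJ)/def2-SVP, the gas phase, with a barrier measured from the reactant at its lowest located minimum. In the calculation, from the benzyl member to the methoxymethyl member the barrier in electronic energy above the reactant at its lowest located minimum at ωB97M-V/def2-TZVP//B3LYP-D3(BJ)/def2-SVP in the gas phase goes down by 1.1 kcal/mol, from 27.2 kcal/mol to 26.1 kcal/mol.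

Now look inside the transition state, where the reacting atoms form a ring of six atoms. The bond orders are of Wiberg's kind, in the IAO basis, at B3LYP-D3(BJ)/def2-SVP. Where does this point stand on the path? The transition state is central in both members. Begin with the bond that touches the group-bearing carbon: how long is C3-C7 in each member? Then go to the other end of the ring: how long is S6-C9? And how evenly do these two bonds change? The two members are about the same in the C3-C7 distance, the S6-C9 distance, the mean share of their change in bond order that the two forming and breaking bonds have made and the synchronicity, all at the transition state.

Where does each step end? The methoxymethyl member gives `C=C=C(CC=S)COC`, and the benzyl member gives `C=C=C(CC=S)Cc1ccccc1`. The reaction energy in electronic energy between the reactant and the product, each at its lowest located minimum at ωB97M-V/def2-TZVP//B3LYP-D3(BJ)/def2-SVP in the gas phase for the benzyl member, -5.2 kcal/mol, and that for the methoxymethyl member, -5.3 kcal/mol, are about the same.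

Finally, return to the two barriers, this time with the energies from the geometry optimisation itself. Computed that way, the barrier in electronic energy above the reactant at its lowest located minimum at B3LYP-D3(BJ)/def2-SVP in the gas phase for the benzyl member, 21.1 kcal/mol, is higher than that for the methoxymethyl member, 19.5 kcal/mol.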